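I look first at what hangs where in `COC(=O)[c:2]1o[cH:7][cH:6][cH:3]1.CCC[CH:9]=[O:5]>>CCC[C@@H:9]1[C@:2]2(C(=O)OC)O[C@@H:7]([CH:6]=[CH:3]2)[O:5]1`. The five-membered ring of the first molecule carries the ester group on C2, right beside the ring oxygen. C7 sits on the other side of that oxygen and bears only a hydrogen. The aldehyde has its propyl chain on C9, and O5 is its oxygen. As drawn, from left to right, this step is a hetero-Diels-Alder reaction of a diene with a heterodienophile. C2-C9 and C7-O5 form. C9-O5 drops to a single bond, C2-C3 and C6-C7 drop to single bonds, and C3-C6 rises to a double bond. The transition state is exo with reference to the propyl group, and the reacting atoms form a ring of six atoms.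

The forecaster reasoned that the ring would have to give up its special stabilisation. It thought that the aldehyde's double bond would be reluctant to add across. It argued that the ester group would make the ring a poorer partner for an electron-poor aldehyde. It judged that C2 turning quaternary would add to the cost. The forecaster concluded that all of this should push the barrier upward. For the overall balance, it reasoned that two new single bonds would bring only a small net gain over the lost double bond and the ring's pi system. It expected the bridged product to pay a price for its shape. It thought that the ester would lose its conjugation with the ring. The step should then end slightly downhill from the separated molecules.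

The setting, unless another is named: electronic energy, ωB97M-V/def2-TZVP//B3LYP-D3(BJ)/def2-SVP, the gas phase, with a barrier measured from the separated molecules. On that footing the calculation arrives at a barrier of 25.8 kcal/mol at ωB97M-V/def2-TZVP//B3LYP-D3(BJ)/def2-SVP in the gas phase, in electronic energy, above the separated molecules. The blind forecast of 27.0 kcal/mol for the barrier in electronic energy above the separated molecules at ωB97M-V/def2-TZVP//B3LYP-D3(BJ)/def2-SVP in the gas phase came out 1.2 kcal/mol too high, which counts as a hit.

A chemist can also start the count from the pair already sitting together, and the climb then reads a barrier of 29.5 kcal/mol at ωB97M-V/def2-TZVP//B3LYP-D3(BJ)/def2-SVP in the gas phase, in electronic energy, above the complex of the two partners. Counted from the complex of the two partners the barrier in electronic energy at B3LYP-D3(BJ)/def2-SVP in the gas phase is 5.4 kcal/mol higher than counted from the separated molecules. One caution: in a basis of this size each partner borrows the other's basis functions once the two are close, which lowers the complex and the transition state by a few kcal/mol against the separated molecules (basis-set superposition).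

Now take the same structures through other methods. On the geometries optimised at B3LYP-D3(BJ)/def2-SVP, the saddle point's and those of the minima on both sides, the barrier in electronic energy above the separated molecules in the gas phase comes to 26.0 kcal/mol at B3LYP-D3(BJ)/def2-SVP, 32.8 kcal/mol at B3LYP/6-31G(d), 25.0 kcal/mol at B3LYP-D3(BJ)/6-31G(d), 26.6 kcal/mol at ωB97X-D/def2-SVP and 25.8 kcal/mol at ωB97M-V/def2-TZVP. Going from B3LYP-D3(BJ)/def2-SVP to B3LYP/6-31G(d)//B3LYP-D3(BJ)/def2-SVP, in electronic energy in the gas phase, raises the barrier, counted from the separated molecules, by 6.8 kcal/mol. Going from B3LYP-D3(BJ)/def2-SVP to ωB97X-D/def2-SVP//B3LYP-D3(BJ)/def2-SVP, in electronic energy in the gas phase, moves the barrier, counted from the separated molecules, by 0.6 kcal/mol: the two values count as about the same.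

Solvent comes last. With acetonitrile, the barrier, counted from the separated molecules, rises by 1.6 kcal/mol on the way from the gas phase into a conductor-like polarizable continuum model of acetonitrile, at B3LYP-D3(BJ)/def2-SVP, in electronic energy. The second acetonitrile model has it this way: the barrier, counted from the separated molecules, rises by 1.2 kcal/mol on the way from the gas phase into the SMD (solvation model based on density) continuum model of acetonitrile, at B3LYP-D3(BJ)/def2-SVP, in electronic energy. With toluene, the barrier, counted from the separated molecules, moves by 0.8 kcal/mol on the way from the gas phase into a conductor-like polarizable continuum model of toluene, at B3LYP-D3(BJ)/def2-SVP, in electronic energy: the two values count as about the same. The second toluene model adds that the barrier, counted from the separated molecules, moves by 1.0 kcal/mol on the way from the gas phase into the SMD (solvation model based on density) continuum model of toluene, at B3LYP-D3(BJ)/def2-SVP, in electronic energy: the two values count as about the same.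

And where does the step lead? The two sides stand apart by a reaction energy of 4.3 kcal/mol at ωB97M-V/def2-TZVP//B3LYP-D3(BJ)/def2-SVP in the gas phase, in electronic energy, between the separate, relaxed molecules of the two sides. The blind forecast of -7.0 kcal/mol for the reaction energy in electronic energy between the separate, relaxed molecules of the two sides at ωB97M-V/def2-TZVP//B3LYP-D3(BJ)/def2-SVP in the gas phase came out 11.3 kcal/mol too low. The path itself shows a reaction energy of 7.9 kcal/mol at ωB97M-V/def2-TZVP//B3LYP-D3(BJ)/def2-SVP in the gas phase, in electronic energy, between the minima at the two ends of the path. The same path also carries a reaction energy of 15.5 kcal/mol at B3LYP-D3(BJ)/def2-SVP in the gas phase, in electronic energy, between the minima at the two ends of the path.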